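Which bonds have to be made and broken, atom by atom, in `C[C:8]1=[CH:7][C@@H:9]2[C:11](=O)[O:10][C@H:1]1[C:6](Br)=[C:4]2C>>C[c:8]1[cH:7][cH:9][c:4](C)[c:6](Br)[cH:1]1.O=[C:11]=[O:10]`?

The step drawn here, read from left to right, is a retro-Diels-Alder loss of carbon dioxide from the bicyclic adduct of a 2-pyrone and an alkyne.

Two bonds break: C9-C11 and C1-O10. No bond forms between atoms that are unbonded in the reactant. Each further change is a change of order on a bond already drawn.

What holds those two bonds? The reactant is one bicyclic molecule with two bridgehead carbons, C1 and C9, each bearing one hydrogen. Three bridges of two atoms each join these bridgeheads, and each ring drawn through two of the bridges is six-membered. One bridge is a lactone: C11 carries a carbonyl oxygen and is bonded to C9 and to O10, and O10 is bonded to C1.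

What sits on the other two bridges? Each holds one carbon-carbon double bond. In the first, C8 is bonded to C1 and bears a methyl group, and it is double-bonded to C7, which bears a hydrogen and is bonded to C9. In the second, C6 is bonded to C1 and bears the bromine, and it is double-bonded to C4, which bears a methyl group and is bonded to C9.

What becomes of the lactone bridge? With C9-C11 and C1-O10 broken, it leaves as carbon dioxide, and O10-C11 rises to a double bond.

What is new in the other product? The six carbons C1, C6, C4, C9, C7 and C8 now form a single benzene ring. C9-C7, C9-C4, C8-C1 and C1-C6 gain double-bond character, while C7-C8 and C4-C6, drawn double in the reactant, become bonds of that ring. C1 and C9 each bear a hydrogen and a ring bond on either side, and the methyl groups on C4 and C8 stand para to each other.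

In this class one molecule passes through the saddle point; level, geometries and harmonic frequencies: B3LYP-D3(BJ)/def2-SVP; an ideal gas, 298.15 K, 1 atm; barriers count from the reactant at its lowest located minimum. The Gibbs free energy of activation is the electronic barrier plus the changes in zero-point energy and thermal enthalpy, plus the entropy term, which is minus the temperature times the change in entropy. 16.3 kcal/mol in electronic energy, 14.0 kcal/mol in free energy: a correction of -2.3 kcal/mol. One molecule keeps its translation and nearly all its rotation: the entropy term alone comes to -0.6 kcal/mol. Four in five of 163 counted reactions of the class show a correction from -2.2 kcal/mol to -1.5 kcal/mol, median -1.9 kcal/mol; here it lies under that range. What to try on a further reaction of the class: take off 1.9 kcal/mol, allow a margin of 0.4 kcal/mol; at least four cases in five stayed inside that. What the median correction gives here, 14.4 kcal/mol, misses the computed 14.0 kcal/mol by 0.4 kcal/mol: inside the margin; the margin is the longer of that range's two sides from the median, so a reaction beyond the end nearer the median can still lie inside it.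

How often such an estimate holds was counted on some computed cases of the class; for further cases it may hold less often.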